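The nitrone `C/[N+:7]([O-:6])=[CH:8]/c1cccs1` has a methyl group on N7, the formally negative O6 on that same nitrogen, and a thiophene ring and one hydrogen on C8. The alkene `N#C/[CH:3]=[CH:9]\C#N` carries one cyano group and one hydrogen on each of C3 and C9. The whole step as drawn is `C/[N+:7]([O-:6])=[CH:8]/c1cccs1.N#C/[CH:3]=[CH:9]\C#N>>C[N:7]1[O:6][C@H:9](C#N)[C@H:3](C#N)[C@H:8]1c1cccs1`. As drawn, from left to right, this step is a 1,3-dipolar cycloaddition of a nitrone to an alkene.

Read across the arrow, C8-C3 and O6-C9 are the new bonds. C8-N7 drops to a single bond, and C3-C9 drops to a single bond. The product holds a five-membered ring of N7, O6, C9, C3 and C8.

What the drawing leaves open concerns energy. How high is the barrier of this step? What becomes of that number when one kind of energy gives way to another? And where does the step end?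

Throughout, unless the sentence names something else, read every energy as electronic energy at ωB97M-V/def2-TZVP on geometries from B3LYP-D3(BJ)/def2-SVP in the gas phase and every barrier as measured from the complex of the two partners. The transition state on this path is endo, with the cyano group as the reference, and its reacting atoms form a ring of five atoms. For this saddle point the calculation finds an 18.5 kcal/mol barrier above the complex of the two partners, in electronic energy at ωB97M-V/def2-TZVP//B3LYP-D3(BJ)/def2-SVP in the gas phase.

That figure is the bare electronic one, and the same saddle point carries other numbers beside it. Zero-point energy is the vibrational energy that a molecule retains even in its vibrational ground state. Counting it for both structures yields an 18.8 kcal/mol barrier above the complex of the two partners, in electronic energy with zero-point energy at ωB97M-V/def2-TZVP//B3LYP-D3(BJ)/def2-SVP in the gas phase. The barrier, counted from the complex of the two partners, moves by 0.3 kcal/mol when electronic energy with zero-point energy takes the place of electronic energy at B3LYP-D3(BJ)/def2-SVP in the gas phase: the two values count as about the same.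

Enthalpy is the next kind of energy along the way, and here the calculation arrives at a 17.8 kcal/mol barrier above the complex of the two partners, in enthalpy at ωB97M-V/def2-TZVP//B3LYP-D3(BJ)/def2-SVP in the gas phase. The barrier, counted from the complex of the two partners, moves by 0.7 kcal/mol when enthalpy takes the place of electronic energy at B3LYP-D3(BJ)/def2-SVP in the gas phase: the two values count as about the same.

Free energy comes next, and its harmonic form yields a 21.0 kcal/mol barrier above the complex of the two partners, in free energy (harmonic, 1 atm) at ωB97M-V/def2-TZVP//B3LYP-D3(BJ)/def2-SVP in the gas phase. The barrier, counted from the complex of the two partners, rises by 2.5 kcal/mol when free energy (harmonic, 1 atm) takes the place of electronic energy at B3LYP-D3(BJ)/def2-SVP in the gas phase.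

The treatment of the low modes is the next choice. Handled after Grimme, they lead to a 20.1 kcal/mol barrier above the complex of the two partners, in free energy (low modes after Grimme, 1 atm) at ωB97M-V/def2-TZVP//B3LYP-D3(BJ)/def2-SVP in the gas phase. The barrier, counted from the complex of the two partners, rises by 1.6 kcal/mol when free energy (low modes after Grimme, 1 atm) takes the place of electronic energy at B3LYP-D3(BJ)/def2-SVP in the gas phase.

The standard state remains. With the molar reference, the harmonic treatment yields a 21.0 kcal/mol barrier above the complex of the two partners, in free energy (harmonic, 1 M) at ωB97M-V/def2-TZVP//B3LYP-D3(BJ)/def2-SVP in the gas phase. The treatment after Grimme yields a 20.1 kcal/mol barrier above the complex of the two partners, in free energy (low modes after Grimme, 1 M) at ωB97M-V/def2-TZVP//B3LYP-D3(BJ)/def2-SVP in the gas phase.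

There remains the end of the path. The step has a -12.0 kcal/mol reaction energy between the minima at the two ends of the path, in electronic energy at ωB97M-V/def2-TZVP//B3LYP-D3(BJ)/def2-SVP in the gas phase. It also has a -0.4 kcal/mol reaction energy between the minima at the two ends of the path, in electronic energy at B3LYP-D3(BJ)/def2-SVP in the gas phase.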